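Consider the step `C/[N+:5]([O-:9])=[CH:6]/c1ccccc1Cl.C/[CH:8]=[CH:7]/C=O>>C[N:5]1[O:9][C@@H:8](C)[C@H:7](C=O)[C@@H:6]1c1ccccc1Cl`. On the left, C6 carries a chlorophenyl ring with its chlorine ortho to the point of attachment, N5 carries a methyl group, and O9 bears the formal negative charge. On the other molecule, C8 carries a methyl group and C7 a formyl group. The step drawn here, read from left to right, is a 1,3-dipolar cycloaddition of a nitrone to an alkene. C6-C7 and O9-C8 form, while C6-N5 and C7-C8 each drop to a single bond, so a ring of five atoms closes through N5, O9, C8, C7 and C6. The transition state on this path is the exo one, with the formyl group s-trans to the C7-C8 double bond.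

The forecaster mistook this orientation of the two molecules for the electronically weaker one, and so expected the barrier to be somewhat higher than for the other; the drawn orientation is in fact the electronically matched one, joining the nitrone's nucleophilic O9 to the alkene's electrophilic C8. The forecaster expected the chlorophenyl group on C6 to raise the barrier modestly. The forecaster reasoned that two sigma bonds in place of two pi bonds should leave the product solidly below the reactants.

What follows is electronic energy at ωB97M-V/def2-TZVP on geometries from B3LYP-D3(BJ)/def2-SVP in the gas phase, with each barrier counted from the separated molecules, wherever nothing else is named. The calculation finds a 12.8 kcal/mol barrier in electronic energy above the separated molecules at ωB97M-V/def2-TZVP//B3LYP-D3(BJ)/def2-SVP in the gas phase. The blind forecast of 17.0 kcal/mol for the barrier in electronic energy above the separated molecules at ωB97M-V/def2-TZVP//B3LYP-D3(BJ)/def2-SVP in the gas phase proved 4.2 kcal/mol too high.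

The minimum at the reactant end of the path is a complex of the two molecules, and the count can start there as well. That count returns a 20.6 kcal/mol barrier in electronic energy above the complex of the two partners at ωB97M-V/def2-TZVP//B3LYP-D3(BJ)/def2-SVP in the gas phase. The gap between the two zeros can also be stated at the level of the geometries. Counted from the complex of the two partners the barrier in electronic energy at B3LYP-D3(BJ)/def2-SVP in the gas phase is 10.1 kcal/mol higher than counted from the separated molecules. The depth of the complex is no sharp number here: in a double-zeta basis close partners borrow each other's basis functions, and that lowers both the complex and the transition state by a few kcal/mol against the separated molecules.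

The saddle point and the minima can stay fixed while the level of theory changes. The barrier in electronic energy above the separated molecules in the gas phase, always with the saddle point and the minima on both sides as optimised at B3LYP-D3(BJ)/def2-SVP, comes to 8.7 kcal/mol at B3LYP-D3(BJ)/def2-SVP, 7.5 kcal/mol at PBE0-D3(BJ)/def2-SVP, 13.9 kcal/mol at ωB97X-D/6-311+G(d,p), 10.5 kcal/mol at ωB97X-D/def2-SVP and 12.8 kcal/mol at ωB97M-V/def2-TZVP. The shift of each level from the level of the geometries can be named on its own. Set against B3LYP-D3(BJ)/def2-SVP, PBE0-D3(BJ)/def2-SVP//B3LYP-D3(BJ)/def2-SVP lowers the barrier, counted from the separated molecules, by 1.2 kcal/mol; both barriers are in electronic energy in the gas phase. In the opposite direction, set against B3LYP-D3(BJ)/def2-SVP, ωB97X-D/def2-SVP//B3LYP-D3(BJ)/def2-SVP raises the barrier, counted from the separated molecules, by 1.8 kcal/mol; both barriers are in electronic energy in the gas phase. Likewise, set against B3LYP-D3(BJ)/def2-SVP, ωB97X-D/6-311+G(d,p)//B3LYP-D3(BJ)/def2-SVP raises the barrier, counted from the separated molecules, by 5.2 kcal/mol; both barriers are in electronic energy in the gas phase.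

Past the saddle point, the path runs on to the ring. The step has a reaction energy that comes to -19.2 kcal/mol in electronic energy between the minima at the two ends of the path at ωB97M-V/def2-TZVP//B3LYP-D3(BJ)/def2-SVP in the gas phase. The geometry's own level yields a reaction energy that comes to -10.1 kcal/mol in electronic energy between the minima at the two ends of the path at B3LYP-D3(BJ)/def2-SVP in the gas phase. The calculation reaches a reaction energy that comes to -29.3 kcal/mol in electronic energy between the separate, relaxed molecules of the two sides at ωB97M-V/def2-TZVP//B3LYP-D3(BJ)/def2-SVP in the gas phase. The blind forecast of -25.0 kcal/mol for the reaction energy in electronic energy between the separate, relaxed molecules of the two sides at ωB97M-V/def2-TZVP//B3LYP-D3(BJ)/def2-SVP in the gas phase proved 4.3 kcal/mol too high.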